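Look at the groups on the reacting carbons first. The step in front of you is `C[C@:2](c1cccc(C#N)c1)([CH2:4][CH:5]=[CH2:1])[CH:7]=[CH2:8]>>C/[C:2](c1cccc(C#N)c1)=[CH:7]/[CH2:8][CH2:1][CH:5]=[CH2:4]`. C2 carries four carbon substituents: a methyl group, a phenyl ring with a cyano group in the meta position, a vinyl arm made up of C7 and C8, and an allyl arm made up of C4, C5 and C1. What has to change? C1-C8 forms and C4-C2 breaks. In the same step C5-C4 rises to a double bond, C2-C7 rises to a double bond, C1-C5 drops to a single bond and C7-C8 drops to a single bond. The reacting atoms make a ring of six atoms at the saddle point, in the chair shape.

The step drawn here, read from left to right, is a Cope rearrangement.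

What would you expect from the structures alone? The forecaster reasoned that C2 ends up in a trisubstituted double bond conjugated with the ring, and it expected a clear release of energy. The forecaster reasoned that the aryl group should stabilise radical-like character developing at C2. It expected a barrier below that of simple open-chain relatives.

Now, what do we mean by the barrier? Fix one convention before any energy: unless something else is named, an energy here is an electronic energy at ωB97M-V/def2-TZVP on geometries from B3LYP-D3(BJ)/def2-SVP in the gas phase and a barrier is counted from the reactant at its lowest located minimum. On that footing the calculation gives a barrier of 38.0 kcal/mol at ωB97M-V/def2-TZVP//B3LYP-D3(BJ)/def2-SVP in the gas phase, in electronic energy, above the reactant at its lowest located minimum. As for the climb, the blind forecast of 29.0 kcal/mol for the barrier in electronic energy above the reactant at its lowest located minimum at ωB97M-V/def2-TZVP//B3LYP-D3(BJ)/def2-SVP in the gas phase came out 9.0 kcal/mol too low.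

That is the bare electronic number, so you can now walk up the ladder of energies. The opening rung brings a barrier of 37.0 kcal/mol at ωB97M-V/def2-TZVP//B3LYP-D3(BJ)/def2-SVP in the gas phase, in electronic energy with zero-point energy, above the reactant at its lowest located minimum.

What is the enthalpy of activation? It is the heat taken up at constant pressure in passing from the reactant to the saddle point.

For this saddle point you get a barrier of 36.5 kcal/mol at ωB97M-V/def2-TZVP//B3LYP-D3(BJ)/def2-SVP in the gas phase, in enthalpy, above the reactant at its lowest located minimum. Then comes a barrier of 38.2 kcal/mol at ωB97M-V/def2-TZVP//B3LYP-D3(BJ)/def2-SVP in the gas phase, in free energy (harmonic, 1 atm), above the reactant at its lowest located minimum. Treating the low modes separately leaves you with a barrier of 37.8 kcal/mol at ωB97M-V/def2-TZVP//B3LYP-D3(BJ)/def2-SVP in the gas phase, in free energy (low modes after Grimme, 1 atm), above the reactant at its lowest located minimum. The standard state comes at the top of the ladder, with a barrier of 37.8 kcal/mol at ωB97M-V/def2-TZVP//B3LYP-D3(BJ)/def2-SVP in the gas phase, in free energy (low modes after Grimme, 1 M), above the reactant at its lowest located minimum.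

And if you keep the structures and change the method? One set of structures, the saddle point and the minima on both sides as optimised at B3LYP-D3(BJ)/def2-SVP, gives a barrier in electronic energy above the reactant at its lowest located minimum in the gas phase of 30.6 kcal/mol at B3LYP-D3(BJ)/def2-SVP, 38.0 kcal/mol at ωB97X-D/6-311+G(d,p), 38.0 kcal/mol at ωB97X-D/def2-TZVP and 38.0 kcal/mol at ωB97M-V/def2-TZVP. With B3LYP-D3(BJ)/def2-SVP as the reference, ωB97X-D/6-311+G(d,p)//B3LYP-D3(BJ)/def2-SVP gives a barrier, counted from the reactant at its lowest located minimum, that is 7.4 kcal/mol higher, in electronic energy in the gas phase. With B3LYP-D3(BJ)/def2-SVP as the reference, ωB97X-D/def2-TZVP//B3LYP-D3(BJ)/def2-SVP gives a barrier, counted from the reactant at its lowest located minimum, that is 7.4 kcal/mol higher, in electronic energy in the gas phase.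

So where does the step lead? The path ends on a -6.4 kcal/mol reaction energy at ωB97M-V/def2-TZVP//B3LYP-D3(BJ)/def2-SVP in the gas phase, in electronic energy, between the minima at the two ends of the path. Beside it stands a -8.5 kcal/mol reaction energy at B3LYP-D3(BJ)/def2-SVP in the gas phase, in electronic energy, between the minima at the two ends of the path. The calculation also holds a -3.8 kcal/mol reaction energy at ωB97M-V/def2-TZVP//B3LYP-D3(BJ)/def2-SVP in the gas phase, in electronic energy, between the reactant and the product, each at its lowest located minimum. The blind forecast of -11.0 kcal/mol for the reaction energy in electronic energy between the reactant and the product, each at its lowest located minimum at ωB97M-V/def2-TZVP//B3LYP-D3(BJ)/def2-SVP in the gas phase came out 7.2 kcal/mol too low.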